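`CC[N:8](CC)C[C@H]1[C@@H]2[C@H](CO)[C@H](C[C@@H]2OC1=O)C.[CH3:9][Cl:4]`

What has to happen at N8 in this step, `CC[N:8](CC)C[C@H]1[C@@H]2[C@H](CO)[C@H](C[C@@H]2OC1=O)C.[CH3:9][Cl:4]>>C([N+:8](C[C@H]1[C@@H]2[C@@H]([C@@H](C)C[C@@H]2OC1=O)CO)(CC)[CH3:9])C.[Cl-:4]`, and how high does the barrier lie?

Let us begin with the groups around the reacting atoms. N8 carries two ethyl groups and a methylene group. That methylene group links N8 to a ring carbon next to the carbonyl carbon of the ester group. The ester group is part of a five-membered ring, fused to a second five-membered ring that carries a methyl group and a hydroxymethyl group. On the other side, C9 is a methyl carbon whose only other neighbour is Cl4. Now compare the two sides of the drawing: N8-C9 forms and C9-Cl4 breaks. In the product N8 has four carbon neighbours and a positive formal charge, and Cl4 is a chloride anion.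

The change drawn is a displacement of halide from an alkyl halide by a tertiary amine.

So what does the transition state look like? How long are the two reacting bonds there, and what are their bond orders? GFN2-xTB provided both the charges and the Wiberg bond orders.

The optimised structure has N8-C9 of length 2.02 Å and C9-Cl4 at 2.30 Å in the transition structure. For comparison, the computation gives C9-Cl4 at 1.79 Å at the path's reactant end and an N8-C9 distance of 1.50 Å at the path's product end. The two reacting bonds at the saddle point carry N8-C9 with a bond order of 0.38 in the transition state and C9-Cl4 with a bond order of 0.52.

Which partner gives electrons? The substrate has given up charge at the saddle point, and the chloromethane has taken up charge at the transition state.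

That leaves your question about the height.

The neural network potential OrbMol v2 produced both energies and geometries. Gas-phase electronic energy is meant, measured from the separate molecules, where nothing else is named. For this step the calculation finds a barrier of 19.0 kcal/mol. The path was followed from a single initial conformer. The potential stands in for ωB97M-V in def2-TZVPD.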